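In `c1(cc(ccc1)Cl)-c1nc2[n:5]ccc(c2c(c1)O)C.c1cc(F)ccc1[CH2:3][Br:4]>>c1(Cl)cccc(c1)-c1cc(O)c2c(n1)[n+:5](ccc2C)[CH2:3]c1ccc(F)cc1.[Br-:4]`, C3 is a methylene carbon that carries Br4 and a fluorophenyl ring. N5 is a ring nitrogen with no substituent of its own: one neighbour is a ring carbon bearing a hydrogen, and the other is a ring-fusion carbon that is also bonded to the second ring nitrogen. The methyl, hydroxyl and chlorophenyl groups all stand on ring carbons that are not bonded to N5. In the product N5 bears a formal positive charge and the bromide ion stands apart, so N5-C3 forms and C3-Br4 breaks. The step is an SN2 attack on an alkyl halide by a pyridine-type nitrogen. How high is the barrier of this step, and how does the figure depend on the kind of energy and on the zero of the count?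

In this discussion, barriers start from the isolated molecules, in gas-phase electronic energy, unless noted. The neural network potential OrbMol v2 provided structures and energies. The bare electronic energy comes first, and for this saddle point the computation finds a barrier of 20.7 kcal/mol above the separate molecules, in electronic energy. The path was followed from a single initial conformer.

The next kind of energy available is free energy. The barrier measured from the separated molecules grows by 14.6 kcal/mol once free energy (298 K and 1 atm, low modes treated after Grimme) replaces electronic energy. The treatment of low modes after Grimme places the entropy of each vibration between that of a harmonic oscillator and that of a free rotor, nearer the rotor the softer the vibration, while zero-point energy and enthalpy stay harmonic. The saddle point then stands at a barrier of 35.3 kcal/mol above the isolated molecules, in free energy.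

What happens when the zero is moved? For the same saddle point, the electronic energy gives a barrier of 32.4 kcal/mol above the two partners' complex, in electronic energy. Counting from the two partners' complex instead of the separate molecules adds 11.7 kcal/mol to the electronic barrier. With this second zero, the free-energy figure is a barrier of 32.6 kcal/mol above the two partners' complex, in free energy. The potential was built to copy ωB97M-V/def2-TZVPD.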